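The forecaster saw the drawn structures, the bonds that change, the level and the medium; it saw no energy, no length and no bond order from the calculation. The reactant is `CN(N)N(N)C=O`, and the step splits it into `C/N=N/N` and `NC=O`; with labels the reaction is `C[N:5]([NH2:8])[N:7](N)[CH:3]=O>>C/[N:5]=[N:7]/N.O=[CH:3][NH2:8]`. As drawn, N5 carries a methyl group and the amino nitrogen N8, and its neighbour N7 carries a further amino group and the formyl carbon C3. N8-C3 forms, N7-C3 breaks and N5-N8 breaks. The reacting atoms N5, N8, C3 and N7 make up a ring of four atoms at the transition state.

The forecaster pictured N8 attacking C3 with its lone pair while N7 is pushed off C3. It reasoned that the lone pair on N5 would collapse toward N7 as N5-N8 lets go. The forecaster argued that nitrogen lone pairs drive both parts of the motion, so that the step would be closer to an intramolecular addition coupled with a retro-addition than to a forbidden four-electron shift. The forecaster judged the formyl carbon ready to accept the incoming amine, and it thought the methyl group and the extra amino group to be spectators. The barrier was therefore expected to be high without being prohibitive. For the geometry, the forecaster expected both breaking bonds to be clearly stretched without being gone. It reasoned that bond making and bond breaking would be comparably advanced, so that the transition state should lie midway between the two ends.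

The optimised saddle point has a single imaginary frequency of 686i cm-1. In that mode, N5-N8 makes up 57% of the stretching of the three forming and breaking bonds in the imaginary mode. Geometry comes next, beginning with the amide-like bond. The calculation starts from N7-C3 measuring 1.38 Å at the reactant end of the path and arrives at N7-C3 measuring 1.74 Å at the transition state. The forecast of 1.80 Å for N7-C3 is 0.06 Å longer than the calculated value and counts as a hit. The nitrogen-nitrogen bond that is given up has N5-N8 measuring 1.41 Å at the reactant end of the path, and the saddle point shows N5-N8 measuring 1.82 Å at the transition state. On this second distance, the forecast of 1.95 Å for N5-N8 is 0.13 Å longer than the calculated value and counts as a hit. The new bond appears with N8-C3 measuring 1.71 Å.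

How far each bond has come is a matter of bond orders: charges are IAO charges and bond orders are Wiberg bond orders in the IAO basis, at B3LYP-D3(BJ)/def2-SVP. Here N8-C3 has covered 53% of the way to its product bond order at the transition state, while N7-C3 has covered 51% of the way to its product bond order. For the remaining bond, N5-N8 has covered 43% of the way to its product bond order. Across the set, on average the three forming and breaking bonds stand at 49% of their change in bond order. As for where the saddle point lies, the blind forecast that the transition state would be central holds: the transition state is central. The link between N7 and N5 reaches an N7-N5 bond order of 1.29 at the transition state.

The energies remain, and their convention is stated once: what follows is electronic energy at ωB97M-V/def2-TZVP on geometries from B3LYP-D3(BJ)/def2-SVP in the gas phase wherever nothing else is named, with each barrier counted from the minimum at the reactant end of the path. The step closes with a -24.2 kcal/mol reaction energy in electronic energy between the minima at the two ends of the path at ωB97M-V/def2-TZVP//B3LYP-D3(BJ)/def2-SVP in the gas phase. The climb to the saddle point is computed as a barrier in electronic energy above the minimum at the reactant end of the path at ωB97M-V/def2-TZVP//B3LYP-D3(BJ)/def2-SVP in the gas phase that comes to 61.1 kcal/mol. Against that figure, the blind forecast of 33.0 kcal/mol for the barrier in electronic energy above the minimum at the reactant end of the path at ωB97M-V/def2-TZVP//B3LYP-D3(BJ)/def2-SVP in the gas phase lies 28.1 kcal/mol under the calculated value.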